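In `COC(OC)[n:9]1[n:7][c:3](-c2ccccc2)[o:1][c:4]1=O>>COC(OC)[N-:9][N+:7]#[C:3]c1ccccc1.O=[C:4]=[O:1]`, a dimethoxymethyl group sits on N9 and a phenyl group on C3. The carbon of the dimethoxymethyl group attached to the ring carries two methoxy groups and a hydrogen atom. The reactant is a neutral five-membered ring of two nitrogen atoms, two carbon atoms and one oxygen atom. Within it, N7 is joined to N9 and to C3 and bears no group of its own, O1 links C3 to C4, and C4 carries a carbonyl oxygen outside the ring and closes the ring to N9. Two ring bonds break in this step: C3-O1 breaks on one side of the ring and N9-C4 breaks on the other, which cuts the ring into two fragments. The fragment that holds C4, O1 and the carbonyl oxygen is carbon dioxide, in which C4-O1 rises to a double bond. The other fragment is an open chain, and what is new in it is the triple bond drawn between C3 and N7, with a formal positive charge on N7 and a formal negative charge on N9.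

33 reactions that we have computed ourselves make up a card (a summary in numbers, counted over reactions of one class) of this reaction's class: each is, as drawn, a loss of carbon dioxide from a 1,3,4-oxadiazol-2(3H)-one to a nitrile imine; these reactions all start from a 1,3,4-oxadiazol-2(3H)-one with a methyl, phenyl or pentafluorophenyl group at position 5 and a carbon-bound group on the nitrogen at position 3. At ωB97M-V/def2-TZVP//B3LYP-D3(BJ)/def2-SVP in the gas phase, all energies are electronic; a barrier counts from the minimum at the reactant end of the path. Half of the card's barriers lie under 59.2 kcal/mol, half over it; the middle eight tenths reach from 57.3 kcal/mol to 60.1 kcal/mol. As an estimate for a member left out, the median of the others has a mean absolute error of 0.9 kcal/mol; for 88% of the members it lies within two kcal/mol. The estimate for this reaction is 59.2 kcal/mol: the median of the members beside it. The barrier that the calculation finds for this reaction is 57.1 kcal/mol. This barrier lies under the lower end of the span in which eight of ten of the card's barriers lie. The estimate came out 2.1 kcal/mol too high, a miss larger than the card's mean error of 0.9 kcal/mol. At the saddle point, C3-O1: between 2.27 Å and 2.46 Å in eight of ten of the card's reactions, 2.30 Å by the card's estimate, 2.42 Å in the calculation; N9-C4: between 1.66 Å and 1.78 Å in eight of ten of the card's reactions, 1.76 Å by the card's estimate, 1.68 Å in the calculation.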